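Bonds to account for in `CC(Cl)=[C:7]=[O:9].C[C:8](F)=[C:2]=O>>C/C(Cl)=[C:7]1/[O:9][C:2](=O)[C@:8]1(C)F`: C8-C7 forms, C2-O9 forms, C8-C2 drops to a single bond, and C7-O9 drops to a single bond. The step drawn here, read from left to right, is a [2+2] cycloaddition of two ketenes to a 4-alkylidene beta-lactone (the diketene type).

Note to self: read the two molecules off atom by atom. The chlorine-bearing ketene is `CC(Cl)=[C:7]=[O:9]`. C7 is its central carbon, doubly bonded on one side to O9 and on the other to the carbon that carries chlorine and a methyl group. The fluorine-bearing ketene is `C[C:8](F)=[C:2]=O`. Here C2 is the central carbon, doubly bonded to C8 and to an unlabelled oxygen, and C8 is the end carbon, carrying fluorine and a methyl group.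

Each ketene gives up a different double bond. The chlorine-bearing one gives up C7-O9, its carbon-oxygen double bond; the fluorine-bearing one gives up C8-C2, its carbon-carbon double bond. The other double bond of each ketene goes through as drawn: the one from C7 to the chlorine-bearing carbon ends up outside the ring as the alkylidene link, and the one from C2 to its unlabelled oxygen ends up as a carbonyl group.

The links cross between the molecules. C8-C7 joins the substituted end carbon of one ketene to the central carbon of the other, and C2-O9 joins the remaining central carbon to the oxygen of the chlorine-bearing ketene.

Now walk the product, `C/C(Cl)=[C:7]1/[O:9][C:2](=O)[C@:8]1(C)F`. Going C7, O9, C2, C8 and back to C7 closes a four-membered ring of three carbons and one oxygen. C8 is now a saturated carbon with four different neighbours: fluorine, methyl, C2 and C7. It is drawn with a defined configuration, and the double bond at C7 is drawn with a defined geometry.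

Substituents at the reacting atoms, for quick reference: fluorine and methyl sit directly on C8, chlorine and methyl sit on the carbon next to C7, and C2 carries its carbonyl oxygen.

Counted from the complex of the two partners, the energies are electronic, at B3LYP-D3(BJ)/def2-SVP in the gas phase; how far a bond has come is measured by the share made of its change in Wiberg bond order from end to end of the path. 15.3 kcal/mol up to the saddle point, -41.2 kcal/mol from end to end of the path. The saddle point in numbers: C8-C7 1.99 Å (bond order 0.39) and C2-O9 2.43 Å (bond order 0.11). There the two forming bonds have come 26% of their way on the mean; in its class, 251 steps computed alike, the median is 33% and eight of ten lie between 26% and 44%: this step lies at the lower edge of that span, within a point of its end. These steps split at their median reaction energy, -30.8 kcal/mol: the more downhill half has its saddle points at a median of 28%, the other half at 39%: in this class the bonds have come less far at the saddle points of the more downhill steps; this step is of the more downhill half. Three classes computed alike, in the order of their median reaction energies, each with that median and with the median of how far the bonds have come at its saddle points: 78 steps of the kind a Diels-Alder reaction with an alkyne as the dienophile: -54.9 kcal/mol, 29%; this step's own class, 251 steps: -30.8 kcal/mol, 33%; 152 steps of the kind a [1,5]-sigmatropic shift of a silyl group around a cyclopentadiene ring: +1.4 kcal/mol, 51%. Of every 100 steps of this step's class 97 have the bond in C8-C7's place further along at the saddle point, 0 the one in C2-O9's place, and in 3 the two are level or no call can be made; in this step C8-C7 is the further along. Eight of ten or more of the steps of this step's class keep within 11 points of its median; allow for as much on a next step of the class; less far the more downhill that next step is.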